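First come the groups around cobalt, as the step draws them. `[CoH:3]<-1(<-[P:5](C)(c2ccccc2)C)(<-[CH:2](Cc2ccc(c(c2)OC)OCc2nc3ccccc3n2C)=[CH2:1]1)(<-[C-]#[O+])<-[C-]#[O+]>>[Co:3](<-[C-]#[O+])(<-[P:5](C)(c1ccccc1)C)(<-[C-]#[O+])[C@@H:2]([CH3:1])Cc1cc(OC)c(cc1)OCc1n(C)c2ccccc2n1`. In the starting complex Co3 holds dimethylphenylphosphine and two carbon monoxide ligands. Co3 also bears the hydride H3 and holds the alkene C2-C1 side-on. C2 carries a methylene link to a methoxy-substituted aryl ring, whose ether arm ends in a methylated benzimidazole. On Co3, P5 starts beside H3, and at the end it still stands beside H3. What happens here is a hydride shift from cobalt to the end carbon of a bound alkene. In the final drawing C2 is bonded to Co3 as a secondary alkyl carbon, C1 is a methyl group, and the aryl-bearing chain remains on C2. C1-H3 forms while Co3-H3 and Co3-C1 turn into an agostic contact. The drawing leaves it out, but at the end H3 and C1 are still held by Co3, an agostic contact. Both energies and geometries are those of OrbMol v2, a neural network potential; OrbMol v2 aims to copy ωB97M-V/def2-TZVPD, and a small network taught at that level on similar steps corrected geometries and energies alike. All three points were computed with paired spins, as a singlet.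

The forecaster was given the drawing, the kind of step, the method and a note on the starting form, and no number. The forecaster read the start as an electron-saturated hydride whose alkene lay out of line with the bond from Co3 to H3, and it reasoned that the alkene had to swing about its axis to bring C1 near H3, paying part of the barrier in that turn. It judged the hydride transfer itself easy, as first-row metal-hydrogen bonds are weak and the hydrogen had only a short way to travel. It expected the phosphine P5 beside H3 to enrich the hydride and help the transfer, while adding crowding alongside the large aryl-bearing group on C2, and it gave the distant benzimidazole and ether groups little weight. It rated the barrier as moderate, the sum of the turn and an easy transfer. It pictured the product as an unsaturated secondary alkyl, perhaps helped by a hydrogen on C1 leaning back toward the metal. It reasoned that the new carbon-hydrogen and cobalt-carbon bonds were a gain, but that the lost saturation and the hindered alkyl offset much of it, and it therefore expected a step only slightly downhill. For the saddle point it expected a hydrogen bridging metal and carbon, with the hydride still firmly on cobalt, the bond to Co3 stretched only modestly and the distance from C1 to H3 still long.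

The energies come first. Gas-phase electronic energy is meant, measured from the starting minimum. The calculation found a 14.8 kcal/mol barrier. One starting conformer lies behind the barrier. The guess for the barrier, 12.0 kcal/mol, was 2.8 kcal/mol too low. The end lies 4.7 kcal/mol above the start, and the step carries a return barrier of 10.1 kcal/mol. On end minus start the forecaster gave -3.0 kcal/mol, which is 7.7 kcal/mol too low.

The geometry follows, beginning with the moving hydrogen. Co3-H3 is 1.47 Å in the starting form, 1.49 Å at the top of the barrier and 1.76 Å in the final form. The guess of 1.52 Å for Co3-H3 in the transition state turned out 0.03 Å too long. At the top of the barrier C1-H3 is 1.60 Å, in the final form 1.16 Å. On C1-H3 in the transition structure the forecaster offered 1.72 Å, which is 0.12 Å too long. The alkene carbons come next. At the top of the barrier Co3-C1 is 2.06 Å; it is 2.04 Å in the starting form and 2.21 Å in the final form. At the top of the barrier C2-C1 stands at 1.42 Å; it is 1.40 Å in the starting form and 1.50 Å in the final form. Co3-C2 is 2.03 Å at the top of the barrier and 1.96 Å in the final form. Two angles describe the bridge. The angle Co3-H3-C1 measures 84° at the top of the barrier, and the angle C2-Co3-H3 is 81° at the top of the barrier. The alkene starts turned across the bond from Co3 to H3 and has not fully lined up at the transition state.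

The account closes with its limits. The electronic energies hold no zero-point energy, and a hydrogen moves in this step. Forms with the ligands rearranged were not computed, and no other reactive group of the molecule was tested. Which carbon ends on cobalt was set by the drawing and not found by the calculation.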